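`c12[nH][c:5]([n:2](-[c:9]3[n:8]c(N4CCC[C@@H]([C@H](C5CC5)O)C4)cc[c:1]3[F:4])[c:7]1[cH:3]ccn2)=[O:6]`

Start with N2-C9, the single bond that ties the fused urea ring, which has five members, to the pyridine ring.

`c12[nH][c:5]([n:2](-[c:9]3[n:8]c(N4CCC[C@@H]([C@H](C5CC5)O)C4)cc[c:1]3[F:4])[c:7]1[cH:3]ccn2)=[O:6]`

What happens here is the passage of two linked aromatic rings through one plane. A piperidine ring, carrying a cyclopropyl alcohol arm, hangs from the pyridine carbon on the other side of N8; leave it aside as you read on. The origin of coordinates and energies is the neural network potential OrbMol v2. What sits on either side of the bond? Around N2-C9, C1 bears a fluorine, N8 is bare, C7 belongs to a fused ring and C5 bears a carbonyl oxygen. And what meets what when the rings pass through the plane? In the flat form C7 lines up with N8, and C5 with C1. Keep both pairs of atoms in view.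

The forecaster reasoned that in the flat form H3 pointed at the lone pair of N8, a mild and even slightly attractive contact that cost little. The other edge looked like the problem, with O6 against F4 and two electron-rich atoms meeting at close range, though the splayed outer angles of the five-membered ring softened that contact. Conjugation through N2-C9 seemed to promise little in return, since the lone pair on N2 was already shared with the carbonyl and the ring. The forecaster therefore pictured a strongly twisted start, with O6 moved away from F4 and some of the H3 to N8 attraction kept, yet short of a full perpendicular. The barrier was taken to be this flat form, dominated by the repulsion between O6 and F4 and eased by the H3 to N8 contact and the regained conjugation. On that reasoning the forecaster committed to a moderate value.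

Now turn to the calculation. How do the rings sit along the path? The angle between the two ring planes is about 50° in the first minimum, 1° at the saddle point and about 50° in the second minimum. How did the forecast do at the start? For the twist at the start the guess came to 55°, about 5° too wide. The torsion angle C7-N2-C9-C1 measures 178° in the transition state. Which contacts does the passage bring? Where C7 passes N8, the nearest approach is H3···N8 at 2.29 Å. Where C5 passes C1, the nearest approach is O6···F4 at 2.48 Å. The potential was trained to match ωB97M-V/def2-TZVPD. What happens to the moving bond itself? N2-C9 runs from 1.41 Å through 1.42 Å in the transition state to 1.41 Å. The angle N2-C9-N8 is 116° in the first minimum, 113° at the saddle point and 116° in the second minimum. And what does the passage cost you? The zero is the first minimum, with gas-phase electronic energy. The path demands a climb of 8.6 kcal/mol to the saddle point. The path was traced from one initial conformer. How did the forecast do here? The forecast of 6.5 kcal/mol for the barrier turned out 2.1 kcal/mol too low. Where does the path finish? The end lies at 0.3 kcal/mol against the start, which counts as level. Only this passage was computed, not the one that brings C7 past C1.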